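Read as drawn, `C=CC[N+:1](=[CH2:5])[O-:7].CN(C)[CH:4]=[CH2:8]>>C=CC[N:1]1[CH2:5][C@@H:4](N(C)C)[CH2:8][O:7]1` places an allyl group on N1, the nitrogen with the formal positive charge. N1 also carries O7, with a formal negative charge, and the methylene end C5, doubly bonded to it. In the second molecule C4 bears a dimethylamino group and is doubly bonded to the unsubstituted methylene end C8. The step drawn here, read from left to right, is a 1,3-dipolar cycloaddition of a nitrone to an alkene. C5-C4 forms and O7-C8 forms. C5-N1 drops to a single bond, and so does C4-C8. The product is a five-membered ring that runs N1, C5, C4, C8, O7, with the dimethylamino group on C4 and the allyl group still on N1.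

From these structures the forecaster reasoned that the dimethylamino group would push electron density onto C8. It expected the double bond to be strongly activated for that reason. It reasoned that this activation would place the barrier beneath that of an unactivated alkene. The forecaster argued that a count of electronic energy would leave entropy aside. For the overall step the forecaster expected energy to be released as two pi bonds gave way to two sigma bonds. It thought that the lost conjugation of the amino group would give some of that back. It thought that repulsion between the lone pairs of the adjacent nitrogen and oxygen would do the same.

A convention comes first: unless the sentence names something else, read every energy as electronic energy at ωB97M-V/def2-TZVP on geometries from B3LYP-D3(BJ)/def2-SVP in the gas phase and every barrier as measured from the separated molecules. On that footing the calculation finds a 20.9 kcal/mol barrier above the separated molecules, in electronic energy at ωB97M-V/def2-TZVP//B3LYP-D3(BJ)/def2-SVP in the gas phase. The blind forecast of 11.0 kcal/mol for the barrier in electronic energy above the separated molecules at ωB97M-V/def2-TZVP//B3LYP-D3(BJ)/def2-SVP in the gas phase lies 9.9 kcal/mol under the calculated value.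

The other kinds of energy can now be taken in turn. Zero-point energy comes in with a 22.4 kcal/mol barrier above the separated molecules, in electronic energy with zero-point energy at ωB97M-V/def2-TZVP//B3LYP-D3(BJ)/def2-SVP in the gas phase. Enthalpy brings a 21.6 kcal/mol barrier above the separated molecules, in enthalpy at ωB97M-V/def2-TZVP//B3LYP-D3(BJ)/def2-SVP in the gas phase. In free energy the calculation has a 35.1 kcal/mol barrier above the separated molecules, in free energy (harmonic, 1 atm) at ωB97M-V/def2-TZVP//B3LYP-D3(BJ)/def2-SVP in the gas phase. The treatment of low modes after Grimme gives each vibration an entropy between that of a harmonic oscillator and that of a free rotor, closer to the rotor the softer the vibration, while zero-point energy and enthalpy stay harmonic. That treatment yields a 36.0 kcal/mol barrier above the separated molecules, in free energy (low modes after Grimme, 1 atm) at ωB97M-V/def2-TZVP//B3LYP-D3(BJ)/def2-SVP in the gas phase. The standard state is the remaining choice. For the molar one, the harmonic treatment yields a 33.2 kcal/mol barrier above the separated molecules, in free energy (harmonic, 1 M) at ωB97M-V/def2-TZVP//B3LYP-D3(BJ)/def2-SVP in the gas phase. The low-mode treatment at that state gives a 34.1 kcal/mol barrier above the separated molecules, in free energy (low modes after Grimme, 1 M) at ωB97M-V/def2-TZVP//B3LYP-D3(BJ)/def2-SVP in the gas phase.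

Every figure so far starts from the separated molecules. The two partners also meet in a complex at the reactant end of the path. From that minimum the climb is a 26.6 kcal/mol barrier above the complex of the two partners, in electronic energy at ωB97M-V/def2-TZVP//B3LYP-D3(BJ)/def2-SVP in the gas phase. In free energy the same start gives a 29.0 kcal/mol barrier above the complex of the two partners, in free energy (low modes after Grimme, 1 M) at ωB97M-V/def2-TZVP//B3LYP-D3(BJ)/def2-SVP in the gas phase.

The path ends with a -21.0 kcal/mol reaction energy between the minima at the two ends of the path, in electronic energy at ωB97M-V/def2-TZVP//B3LYP-D3(BJ)/def2-SVP in the gas phase. The calculation also holds a -14.9 kcal/mol reaction energy between the minima at the two ends of the path, in electronic energy at B3LYP-D3(BJ)/def2-SVP in the gas phase. The step has a -28.8 kcal/mol reaction energy between the separate, relaxed molecules of the two sides, in electronic energy at ωB97M-V/def2-TZVP//B3LYP-D3(BJ)/def2-SVP in the gas phase. The blind forecast of -28.0 kcal/mol for the reaction energy in electronic energy between the separate, relaxed molecules of the two sides at ωB97M-V/def2-TZVP//B3LYP-D3(BJ)/def2-SVP in the gas phase lies 0.8 kcal/mol over the calculated value and counts as a hit. This step's numbers are for its exo transition state.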